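Look at this step with me, all of you: `COC(=O)c1ccc[n:9][c:6]1[N:4]=[N+:8]=[N-:5]>>COC(=O)c1ccc[n:9]2[c:6]1[n:4][n:8][n:5]2`. On seeing these structures the forecaster thought that N9 would attack N5 and close a ring. The step drawn here, read from left to right, is an azide-tetrazole ring closure.

What can you read straight off the drawing? On the left stands a six-membered pyridine ring with an ester group on one carbon and an azide on the next. The ester group stands on the carbon next to C6, and C6 is the neighbour of N9. N4 joins the azide to C6, N8 is its middle atom and N5 is its far end. On the right a five-membered ring is fused to the pyridine ring. Only N9-N5 is a new bond, and nothing breaks.

What would such a closure cost? The forecaster reasoned that the azide would have to turn toward N9. It reasoned that the azide would also have to bend at N8 as the new bond formed, and it thought that this would cost energy. And the ester group? The forecaster judged that it would make N9 a poorer nucleophile. It expected that effect to push the barrier up moderately. From these costs the forecaster inferred a figure for the barrier. It pictured a concerted closure and guessed a value for N9-N5 at the transition state from that picture. It concluded that the transition state would be central.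

Now you can turn to the calculation, and energies come in here. Barriers are counted from the minimum at the reactant end of the path; unless something else is named they are given in electronic energy, in the gas phase, at M06-2X/def2-TZVP//B3LYP-D3(BJ)/def2-SVP. So how high is the climb? The calculation gives a barrier in electronic energy above the minimum at the reactant end of the path at M06-2X/def2-TZVP//B3LYP-D3(BJ)/def2-SVP in the gas phase that comes to 23.4 kcal/mol. The blind forecast of 22.0 kcal/mol for the barrier in electronic energy above the minimum at the reactant end of the path at M06-2X/def2-TZVP//B3LYP-D3(BJ)/def2-SVP in the gas phase lies 1.4 kcal/mol under the calculated value and counts as a hit. And where does the step finish? Across the whole step you get a -3.2 kcal/mol reaction energy in electronic energy between the minima at the two ends of the path at M06-2X/def2-TZVP//B3LYP-D3(BJ)/def2-SVP in the gas phase. Is there a stop along the way? The path has a single stage.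

Next come the atoms themselves, and you need one more convention for them. Charges are IAO charges and bond orders are Wiberg bond orders in the IAO basis, at B3LYP-D3(BJ)/def2-SVP. How close are the two nitrogens at the top of the climb? The optimised structure has an N9-N5 distance of 2.00 Å at the transition state. The forecast of 2.05 Å for N9-N5 is 0.05 Å longer than the calculated value and counts as a hit. Set beside that, you have an N9-N5 distance of 1.35 Å at the product end of the path.

What about the charges on this pair? Take N9, where the calculation has a charge of -0.32 e on N9 at the reactant end of the path and a charge of -0.19 e on N9 at the transition state. Its partner N5 shows a charge of -0.13 e on N5 at the reactant end of the path and a charge of -0.06 e on N5 at the transition state.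

And the bonds around the ring? Here you find N9-N5 with a bond order of 0.42, C6-N4 with a bond order of 1.19 and N8-N5 with a bond order of 2.12. How far along is the new bond, then? N9-N5 has covered 34% of the way to its product bond order. The blind forecast that the transition state would be central does not hold: the transition state is early.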